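Groups around the reacting atoms in `C[C:9](=[CH2:2])[CH:4]=[O:7].CCS[CH:6]=[CH2:5]>>CCS[C@H:6]1[O:7][CH:4]=[C:9](C)[CH2:2][CH2:5]1`. In `[CH2:2]=[C:9](C)[CH:4]=[O:7]` a methyl group sits on C9, which carries the methylene end C2 and the aldehyde carbon C4, and O7 is the carbonyl oxygen. In `[CH2:5]=[CH:6]SCC` the ethylthio group sits on C6, and C5 is the bare methylene end. Two bonds form, C2-C5 and O7-C6. C4-O7, C2-C9 and C5-C6 each drop to a single bond, and C9-C4 rises to a double bond. The product `CCS[C@@H:6]1[CH2:5][CH2:2][C:9](C)=[CH:4][O:7]1` is a six-membered ring holding O7.

The step drawn here, read from left to right, is a hetero-Diels-Alder reaction of a heterodiene with an alkene.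

The forecaster reasoned that the unsaturated aldehyde offers a low-lying empty orbital. It reasoned that the sulfur on C6 pushes density into the vinyl group and raises its filled orbital. It reasoned that the methyl group on C9 slightly disfavors that pairing. The forecaster thought sulfur a weaker pi donor than oxygen, so the barrier should be a bit above that of an ether partner.

The forecaster reasoned that the carbonyl pi bond given up is a strong one. A carbon-oxygen single bond should take its place, so the gain should be smaller than for an all-carbon ring closure. The lost conjugation of the aldehyde should be partly repaid by the new enol ether unit. The forecaster expected an exothermic step.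

Now the height of the barrier. Unless the sentence names something else, read every energy as electronic energy at ωB97M-V/def2-TZVP on geometries from B3LYP-D3(BJ)/def2-SVP in the gas phase and every barrier as measured from the separated molecules. The path computed for this step runs through the exo saddle point. The calculation gives a 21.8 kcal/mol barrier at ωB97M-V/def2-TZVP//B3LYP-D3(BJ)/def2-SVP in the gas phase, in electronic energy, above the separated molecules. The blind forecast of 23.0 kcal/mol for the barrier in electronic energy above the separated molecules at ωB97M-V/def2-TZVP//B3LYP-D3(BJ)/def2-SVP in the gas phase was 1.2 kcal/mol too high, which counts as a hit.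

Next, the kind of energy. Zero-point energy brings a 23.6 kcal/mol barrier at ωB97M-V/def2-TZVP//B3LYP-D3(BJ)/def2-SVP in the gas phase, in electronic energy with zero-point energy, above the separated molecules. Enthalpy brings a 22.9 kcal/mol barrier at ωB97M-V/def2-TZVP//B3LYP-D3(BJ)/def2-SVP in the gas phase, in enthalpy, above the separated molecules. The free energy of activation is the free-energy difference between the transition state and the separated reactants in a chosen standard state. The harmonic treatment comes to a 36.6 kcal/mol barrier at ωB97M-V/def2-TZVP//B3LYP-D3(BJ)/def2-SVP in the gas phase, in free energy (harmonic, 1 atm), above the separated molecules. Treating the low modes gives a 37.1 kcal/mol barrier at ωB97M-V/def2-TZVP//B3LYP-D3(BJ)/def2-SVP in the gas phase, in free energy (low modes after Grimme, 1 atm), above the separated molecules. With the standard state changed, the harmonic treatment comes to a 34.7 kcal/mol barrier at ωB97M-V/def2-TZVP//B3LYP-D3(BJ)/def2-SVP in the gas phase, in free energy (harmonic, 1 M), above the separated molecules. Its low-mode partner is a 35.2 kcal/mol barrier at ωB97M-V/def2-TZVP//B3LYP-D3(BJ)/def2-SVP in the gas phase, in free energy (low modes after Grimme, 1 M), above the separated molecules.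

Now the level of theory. One set of structures, the saddle point and the minima on both sides as optimised at B3LYP-D3(BJ)/def2-SVP, gives a barrier in electronic energy above the separated molecules in the gas phase of 12.9 kcal/mol at B3LYP-D3(BJ)/def2-SVP, 20.5 kcal/mol at M06-2X/def2-TZVP, 11.0 kcal/mol at PBE0-D3(BJ)/def2-SVP, 17.9 kcal/mol at ωB97X-D/def2-SVP and 21.8 kcal/mol at ωB97M-V/def2-TZVP. Taking the shifts one at a time, with B3LYP-D3(BJ)/def2-SVP as the reference, M06-2X/def2-TZVP//B3LYP-D3(BJ)/def2-SVP gives a barrier, counted from the separated molecules, that is 7.6 kcal/mol higher, in electronic energy in the gas phase. Next, with B3LYP-D3(BJ)/def2-SVP as the reference, ωB97X-D/def2-SVP//B3LYP-D3(BJ)/def2-SVP gives a barrier, counted from the separated molecules, that is 5.0 kcal/mol higher, in electronic energy in the gas phase. For the third comparison, with B3LYP-D3(BJ)/def2-SVP as the reference, PBE0-D3(BJ)/def2-SVP//B3LYP-D3(BJ)/def2-SVP gives a barrier, counted from the separated molecules, that is 1.9 kcal/mol lower, in electronic energy in the gas phase.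

Where the step leads. The path ends at a -28.8 kcal/mol reaction energy at ωB97M-V/def2-TZVP//B3LYP-D3(BJ)/def2-SVP in the gas phase, in electronic energy, between the minima at the two ends of the path. The geometry's own level has a -27.2 kcal/mol reaction energy at B3LYP-D3(BJ)/def2-SVP in the gas phase, in electronic energy, between the minima at the two ends of the path. The other count is a -30.1 kcal/mol reaction energy at ωB97M-V/def2-TZVP//B3LYP-D3(BJ)/def2-SVP in the gas phase, in electronic energy, between the separate, relaxed molecules of the two sides. The blind forecast of -22.0 kcal/mol for the reaction energy in electronic energy between the separate, relaxed molecules of the two sides at ωB97M-V/def2-TZVP//B3LYP-D3(BJ)/def2-SVP in the gas phase was 8.1 kcal/mol too high.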